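In `CC(C)(Cl)[CH:3]=[O+:7][BH3-:8]>>CC(C)(Cl)[CH2:3][O:7][BH2:8]`, one bond has to be made, H8-C3, and one has to be broken, B8-H8. As drawn, from left to right, this step is a hydride shift from boron to carbon in the Lewis adduct of a borane and a carbonyl compound. Read off the drawing, C3 is bonded to a carbon bearing chlorine and two methyl groups, and C3-O7 drops to a single bond. O7 carries a formal plus charge and B8 a formal minus charge in the reactant, and both are neutral in the product.

As someone who has to plan around a step like this, I ask what a quoted barrier for it actually refers to. How high is the pass between these two structures? Does the figure move when the kind of energy changes? Does it move when the method changes on the same geometries?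

Before any figure, the reference has to be clear: barriers are counted from the reactant at its lowest located minimum; unless something else is named they are given in electronic energy, in the gas phase, at ωB97M-V/def2-TZVP//B3LYP-D3(BJ)/def2-SVP. On that basis, the calculation finds a barrier in electronic energy above the reactant at its lowest located minimum at ωB97M-V/def2-TZVP//B3LYP-D3(BJ)/def2-SVP in the gas phase that comes to 12.7 kcal/mol.

Zero-point energy is the vibrational energy that a molecule retains even in its lowest state. Counting that term, the saddle point carries a barrier in electronic energy with zero-point energy above the reactant at its lowest located minimum at ωB97M-V/def2-TZVP//B3LYP-D3(BJ)/def2-SVP in the gas phase that comes to 11.7 kcal/mol. Enthalpy is the next kind of energy, and here the step has a barrier in enthalpy above the reactant at its lowest located minimum at ωB97M-V/def2-TZVP//B3LYP-D3(BJ)/def2-SVP in the gas phase that comes to 11.4 kcal/mol. Going from electronic energy to enthalpy at B3LYP-D3(BJ)/def2-SVP in the gas phase lowers the barrier, counted from the reactant at its lowest located minimum, by 1.3 kcal/mol. Turning to free energy, the computed step shows a barrier in free energy (harmonic, 1 atm) above the reactant at its lowest located minimum at ωB97M-V/def2-TZVP//B3LYP-D3(BJ)/def2-SVP in the gas phase that comes to 11.9 kcal/mol. Going from electronic energy to free energy (harmonic, 1 atm) at B3LYP-D3(BJ)/def2-SVP in the gas phase moves the barrier, counted from the reactant at its lowest located minimum, by 0.8 kcal/mol, which counts as about the same. A different treatment of the low modes gives a barrier in free energy (low modes after Grimme, 1 atm) above the reactant at its lowest located minimum at ωB97M-V/def2-TZVP//B3LYP-D3(BJ)/def2-SVP in the gas phase that comes to 11.9 kcal/mol. A change of standard state gives a barrier in free energy (harmonic, 1 M) above the reactant at its lowest located minimum at ωB97M-V/def2-TZVP//B3LYP-D3(BJ)/def2-SVP in the gas phase that comes to 11.9 kcal/mol. With both changes applied, the step has a barrier in free energy (low modes after Grimme, 1 M) above the reactant at its lowest located minimum at ωB97M-V/def2-TZVP//B3LYP-D3(BJ)/def2-SVP in the gas phase that comes to 11.9 kcal/mol.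

Now the geometries stay fixed and only the method moves. With the saddle point and the minima on both sides kept as optimised at B3LYP-D3(BJ)/def2-SVP, the barrier in electronic energy above the reactant at its lowest located minimum in the gas phase comes to 14.4 kcal/mol at B3LYP-D3(BJ)/def2-SVP, 13.6 kcal/mol at B3LYP-D3(BJ)/def2-TZVP, 13.5 kcal/mol at PBE0-D3(BJ)/def2-SVP, 12.5 kcal/mol at PBE0-D3(BJ)/def2-TZVP and 12.7 kcal/mol at ωB97M-V/def2-TZVP. How far does each switch carry the figure? For the basis set alone, going from B3LYP-D3(BJ)/def2-SVP to B3LYP-D3(BJ)/def2-TZVP//B3LYP-D3(BJ)/def2-SVP, in electronic energy in the gas phase, moves the barrier, counted from the reactant at its lowest located minimum, by 0.8 kcal/mol, which counts as about the same. For the functional alone, going from B3LYP-D3(BJ)/def2-SVP to PBE0-D3(BJ)/def2-SVP//B3LYP-D3(BJ)/def2-SVP, in electronic energy in the gas phase, moves the barrier, counted from the reactant at its lowest located minimum, by 0.9 kcal/mol, which counts as about the same. For both switches in one move, going from B3LYP-D3(BJ)/def2-SVP to PBE0-D3(BJ)/def2-TZVP//B3LYP-D3(BJ)/def2-SVP, in electronic energy in the gas phase, lowers the barrier, counted from the reactant at its lowest located minimum, by 1.9 kcal/mol.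

Where does the step lead? The step ends with a reaction energy in electronic energy between the minima at the two ends of the path at B3LYP-D3(BJ)/def2-SVP in the gas phase that comes to -39.3 kcal/mol. It also shows a reaction energy in electronic energy between the minima at the two ends of the path at ωB97M-V/def2-TZVP//B3LYP-D3(BJ)/def2-SVP in the gas phase that comes to -40.6 kcal/mol.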